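`C[C:3]#[N+:6][C-:8](c1ccccc1Cl)[CH:1]=[CH2:5]`

The one bond to be made is C3-C5, in the reaction `C[C:3]#[N+:6][C-:8](c1ccccc1Cl)[CH:1]=[CH2:5]>>C[C:3]1=[N:6][C:8](c2ccccc2Cl)=[CH:1][CH2:5]1`. The step drawn here, read from left to right, is a 1,5-electrocyclisation of a C-vinyl nitrile ylide. Of the bonds drawn in the reactant, none breaks outright. The reactant is an open chain: a methyl group stands on C3, C3 is triple-bonded to N6, N6 is single-bonded to C8, C8 is single-bonded to C1, and C1 is double-bonded to the terminal carbon C5. The chain carries two formal charges, plus on N6 and minus on C8. C8 also bears a phenyl ring with a chlorine on the ring carbon next to the point of attachment. C1 carries one hydrogen and C5 carries two. The product is a neutral five-membered ring of one nitrogen and four carbons. C3-C5 closes that ring. C1-C5 drops to a single bond, and C8-C1 rises to a double bond. C3-N6, a triple bond in the reactant, is a double bond in the product. N6 is now an uncharged ring nitrogen, double-bonded to C3 and single-bonded to C8. In the ring, C5 is the one atom with four single bonds, and it stands between C1 and C3, which bears the methyl group.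

The comparison is of electronic energies in the gas phase; each reaction energy is taken between the reactant and the product, each at its lowest located minimum; one set of geometries, optimised at B3LYP-D3(BJ)/def2-SVP, serves both levels. This step's reaction energy reads -43.1 kcal/mol at B3LYP-D3(BJ)/def2-SVP and -51.8 kcal/mol at ωB97M-V/def2-TZVP; that is a shift of -8.7 kcal/mol. In this class, with 99 steps counted, the median shift is -8.9 kcal/mol and eight of ten fall between -9.8 kcal/mol and -7.5 kcal/mol; among those counted, this step lies inside that span. As to a further step of the class, take 8.9 kcal/mol off its reaction energy at B3LYP-D3(BJ)/def2-SVP to estimate the one at ωB97M-V/def2-TZVP, give or take 1.4 kcal/mol, that span's farthest reach from its median; it is the shift's spread that the margin measures: how near either level comes to the true value is another matter. For this step the rule yields -43.1 kcal/mol less 8.9 kcal/mol, that is -52.0 kcal/mol; the value computed at ωB97M-V/def2-TZVP is -51.8 kcal/mol; the two values lie 0.2 kcal/mol apart, inside the margin.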